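I start at the reactant end of the path, with the two molecules as drawn: `C[N:4]=[N+:3]=[N-:7].C[C:2](C)=[CH:9]C1CCC1>>C[N:4]1[N:3]=[N:7][C@H:9](C2CCC2)[C:2]1(C)C`.

The step drawn here, read from left to right, is a 1,3-dipolar cycloaddition of an azide to an alkene.

I take the left side atom by atom. The azide is `C[N:4]=[N+:3]=[N-:7]`. Its chain runs N4, N3, N7. A methyl group sits on N4. N3 carries the formal plus charge and N7 the formal minus charge. The alkene is `C[C:2](C)=[CH:9]C1CCC1`. Its double bond is C2-C9. C2 carries two methyl groups. C9 carries one hydrogen and a cyclobutane ring of four carbons. That ring stands unchanged on the right side of the drawing, and so do the methyl groups.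

Now the right side. N4 is joined to C2, and N7 is joined to C9. So two bonds form: N4-C2 and N7-C9. I walk round the new ring: N4, N3, N7, C9, C2, and back to N4. That makes five atoms. C2-C9 drops to a single bond. N4-N3 drops to a single bond too. N3-N7 stands double in the drawing on the right. The formal charges are gone there.

I have the atoms straight. Now I need numbers, and I fix how I read them. Unless something else is named, an energy here is an electronic energy at B3LYP-D3(BJ)/def2-SVP in the gas phase and a barrier is counted from the complex of the two partners. For the bonds, the charges are IAO charges and the bond orders are of Wiberg's kind, in the IAO basis.

I look at the gap between N4 and C2, and the gap between N7 and C9. 23% into the stretch of the path in which the bonds change, the electronic energy at B3LYP-D3(BJ)/def2-SVP in the gas phase stands at 18.2 kcal/mol above the complex of the two partners; N4-C2 is 2.37 Å long (bond order 0.14), N7-C9 is 2.34 Å long (0.17).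

Where does the transition state that closes N4-C2 and N7-C9 lie? The transition state lies at 41% of the stretch of the path in which the bonds change.

How high does the ring of five atoms N4, N3, N7, C9 and C2 stand there? The calculation gives a barrier that comes to 20.6 kcal/mol above the complex of the two partners, in electronic energy at B3LYP-D3(BJ)/def2-SVP in the gas phase. Beside it I put a barrier that comes to 25.5 kcal/mol above the complex of the two partners, in electronic energy at ωB97M-V/def2-TZVP//B3LYP-D3(BJ)/def2-SVP in the gas phase.

How far have N4-C2 and N7-C9 come there, taken as a pair? At the transition state the two forming bonds stand, on average, at 33% of their change in bond order; under 40% counts as early and over 60% as late, so it is early; the per cent of the stretch measures something else, the place on the way. Along the path the bonds change in one stage.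

I return to N4 and C2, and to N7 and C9. 76% into the stretch of the path in which the bonds change, the electronic energy at B3LYP-D3(BJ)/def2-SVP in the gas phase stands at 5.9 kcal/mol above the complex of the two partners; N4-C2 is 1.87 Å long (bond order 0.68), N7-C9 is 1.73 Å long (0.81).

At 76% of that stretch the path is not yet at its end: the energy there lies 28.3 kcal/mol above the minimum at the product end of the path. The step as a whole comes out with a reaction energy of -22.4 kcal/mol between the minima at the two ends of the path, in electronic energy at B3LYP-D3(BJ)/def2-SVP in the gas phase.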